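The bonds to settle are read off `c1cc(ccc1Cn1[c:2](=[O:8])[nH:1]c2c(cccn2)c1=O)OC.C[OH:4]>>n1c2[n:1][c:2](n(c(c2ccc1)=O)Cc1ccc(OC)cc1)[OH:8].C[OH:4]`: O8-H4 and H1-O4 form, N1-H1 and H4-O4 break. The step is a proton shift from a nitrogen to the oxygen of the carbonyl group beside it, with methanol carrying the proton.

What sits around these atoms? N1 carries H1 and stands in a six-membered ring, bonded to C2 and to a ring-fusion carbon of the pyridine ring. C2 carries O8 and a second ring nitrogen, and that nitrogen bears the methoxybenzyl group. In the methanol, O4 carries the methyl group and H4. In the products, the former H4 stands on O8, the former H1 stands on O4, and N1 carries no hydrogen.

What has to be known? Each hydrogen changes partner: H1 passes from N1 to O4, and H4 passes from O4 to O8. At the transition state, is each hydrogen shared between its old and new partners, or has one of them left its old partner? And what becomes of C2-N1 and C2-O8, which are drawn differently on the two sides?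

Begin with the two bonds that must break. The calculation gives N1-H1 measuring 1.02 Å at the start of the path and H4-O4 at 0.97 Å at the reactant end of the path. The saddle point shows 1.29 Å for O8-H4 and 1.12 Å for H1-O4 and 1.41 Å for N1-H1 and 1.15 Å for H4-O4. On the other side, the two forming bonds measure O8-H4 at 1.00 Å in the path's last minimum and H1-O4 at 0.98 Å in the path's last minimum.

Lengths are one measure; bond orders are the other, and the Wiberg bond orders stem from GFN2-xTB. H4 has two partners, with a bond order of 0.33 for O8-H4 in the transition state and a bond order of 0.50 for H4-O4. H1 has two partners as well, with a bond order of 0.28 for N1-H1 and a bond order of 0.58 for H1-O4. C2 has a bond order of 1.34 for C2-N1 beside a bond order of 1.36 for C2-O8.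

What remains is the energy: what is the barrier, and where does the step finish? The origin of structures and energies is a neural network potential named OrbMol v2. The potential approximates ωB97M-V with def2-TZVPD. Electronic energies were corrected by a small network taught on like steps at the potential's target DFT level. Barriers count from the two partners' complex, as gas-phase electronic energy. This step has an 18.9 kcal/mol barrier. For the products, the computation gives an energy change of 11.0 kcal/mol from start to end of the path, the products staying together as one complex. The start is one located arrangement of the partners, in one conformer, which need not be the lowest. Zero-point energy is left out of the electronic energies, while a hydrogen moves in this step.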